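The forecaster could see the drawn structures, the list of bonds that change, and the method to be used. It could see no energy, no length and no bond order. What anyone can read off the drawings is this. One reactant is `[H]/[O+:1]=[C-:2]\[OH:4]`, a carbon flanked by two hydroxyl oxygens, with a formal negative charge on C2 and a formal positive charge on O1. The other is `[H]/N=C(\N)[C:3]#[CH:5]`, a terminal alkyne whose inner carbon C3 carries an amidine group and whose outer carbon C5 carries a hydrogen. The product is a single molecule, `[H]/N=C(\N)[C:3](=[CH2:5])[C:2](=[O:4])[OH:1]`. Between reactants and product C2-C3 forms, C5-H4 forms and O4-H4 breaks. The triple bond C3-C5 drops to a double bond, O1-C2 drops to a single bond, C2-O4 rises to a double bond, and C2 becomes the carbon of a carboxylic acid group. The whole change reads `[H]/[O+:1]=[C-:2]\[OH:4].[H]/N=C(\N)[C:3]#[CH:5]>>[H]/N=C(\N)[C:3](=[CH2:5])[C:2](=[O:4])[OH:1]`.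

The forecaster reasoned that turning a high-energy carbon species into a carboxylic acid should release a great deal of energy. It argued that such a step should have a transition state close to the reactants in shape. The forecaster thought of C2 as the attacking, nucleophilic centre. It judged that the amidine group would make C5 the natural place to attack, so that bonding at C3 would be the poorer orientation. In the forecaster's view negative charge would then collect on C5, where the amidine group could not help to carry it. The forecaster concluded that the barrier should therefore not vanish. It also expected attractive contacts between the hydroxyl groups and the amidine nitrogens to pull the barrier down again. For the geometry, the forecaster expected C2-C3 to be still long at the transition state. It expected O4-H4 to be stretched only slightly from its usual length.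

The RGD1 data set reports no path followed from this saddle point at a DFT level; it assigned the saddle point to this reaction with a trained classifier. The saddle point and the energies are the set's: electronic energies at B3LYP-D3/TZVP in the gas phase, each side as the set optimised it, each molecule on its own. Ours, at B3LYP-D3(BJ)/def2-SVP on the set's geometries, are the bond orders (Wiberg, IAO basis) and the IAO charges.

The reacting atoms form a ring of five atoms at the transition state: C2, O4, H4, C5 and C3. The carbon-carbon contact comes up for inspection at once, with C2-C3 measuring 2.35 Å at the transition state in the optimised structure. On that distance, the forecast of 2.00 Å for C2-C3 is 0.35 Å shorter than the calculated value. The hydrogen sits between O4 and C5, and the geometry has O4-H4 measuring 1.12 Å and C5-H4 measuring 1.54 Å. For the oxygen side of that pair: the forecast of 1.03 Å for O4-H4 is 0.09 Å shorter than the calculated value and counts as a hit.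

The bond orders tell how much of each bond is present. The computed values include a C2-C3 bond order of 0.26 and an O4-H4 bond order of 0.54. The alkyne bond shows a C3-C5 bond order of 2.41. As shares of the full change, C2-C3 stands at 26% of its change in bond order, and C5-H4 stands at 29% of its change in bond order. The breaking bond has its own share: O4-H4 stands at 35% of its change in bond order. Averaged over these bonds, the three forming and breaking bonds have made 30% of their change in bond order on average. As to where the saddle point lies between the two sides, the blind forecast that the transition state would be early holds: this is an early transition state.

Now the energies. The acid is reached with a reaction energy that comes to -98.2 kcal/mol. The way back meets a reverse barrier above the product that comes to 98.9 kcal/mol. In the forward direction the calculation gives a barrier of 0.6 kcal/mol above the separate reactants. Set against this number, the blind forecast of 9.0 kcal/mol for the barrier lies 8.4 kcal/mol over the calculated value. A second calculation, at the more reliable ωB97M-V/def2-TZVP//B3LYP-D3(BJ)/def2-SVP and with each molecule at its lowest located minimum, gives this step a forward barrier of 10.4 kcal/mol.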